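`C[SiH2:4][CH2:6]/[CH:7]=[CH:9]/c1ccc(F)cc1>>C[SiH2:4][C@H:9](c1ccc(F)cc1)[CH:7]=[CH2:6]`

`CC(C)(C)/[CH:9]=[CH:7]/[CH2:6][SiH2:4]C>>CC(C)(C)[C@@H:9]([SiH2:4]C)[CH:7]=[CH2:6]`

The two reactions shown share their class: either one, taken from left to right as drawn, is a 1,3-silyl shift of an allylsilane.

The same four atoms, Si4, C6, C7 and C9, carry the drawn changes of bonding in the 4-fluorophenyl member and in the tert-butyl member. On the left-hand side of each reaction stands an allylsilane: Si4, with its methyl group, is bonded to the methylene carbon C6, C6 is bonded to C7, and C7 is joined to C9 by a double bond. On the right-hand side stands an isomer with silicon at the opposite end of the three-carbon unit: Si4 is bonded to C9, and C6 and C7 form a vinyl group with C6 as its terminal methylene carbon. The new bond is Si4-C9, and Si4-C6 is lost. C6-C7 rises to a double bond, and C7-C9 drops to a single bond. The one group that is changed stands on C9: a 4-fluorophenyl ring in the 4-fluorophenyl member, a tert-butyl group in the tert-butyl member. It is therefore attached directly to an atom whose bonds change, on both sides. On the left-hand side, C9 is an alkene carbon bearing this group, one hydrogen and C7. On the right-hand side, C9 bears this group, one hydrogen, C7 and Si4, so it is a stereocentre.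

Gas phase and electronic energy are common to the four reaction energies; at neither level is a structure relaxed again: reactants and products stand as optimised at B3LYP-D3(BJ)/def2-SVP; two reaction energies within 1.0 kcal/mol of each other are too close to call; otherwise the more negative one is named as the lower; one definition serves both members: right-hand side less left-hand side, taken between the reactant and the product, each at its lowest located minimum.

Taken at B3LYP-D3(BJ)/def2-SVP, the reaction energy is 6.2 kcal/mol in the 4-fluorophenyl member's case and 4.4 kcal/mol in the tert-butyl member's: a difference of 1.8 kcal/mol, and the tert-butyl member lies lower.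

For the reaction energy at B3LYP-D3(BJ)/def2-TZVP the calculation returns 5.5 kcal/mol for the 4-fluorophenyl member and 4.5 kcal/mol for the tert-butyl member, 1.0 kcal/mol from each other: no lower member is named.

The difference, the tert-butyl member's reaction energy less the 4-fluorophenyl member's, is what a formal exchange would cost or give: the tert-butyl member's reaction forwards together with the 4-fluorophenyl member's backwards.

The step from B3LYP-D3(BJ)/def2-SVP to B3LYP-D3(BJ)/def2-TZVP changes the reaction energy of the 4-fluorophenyl member by -0.7 kcal/mol and that of the tert-butyl member by +0.1 kcal/mol: the difference goes from -1.8 kcal/mol to -1.0 kcal/mol, a change of 0.8 kcal/mol.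

The count for this class covers 245 pairs built from 186 reactions: 0.4 kcal/mol is the median size of a difference's change, 0.5 kcal/mol that of a reaction energy's shift; in eight pairs out of ten the change is 0.8 kcal/mol or less; of 137 pairs with a lower member at B3LYP-D3(BJ)/def2-SVP, that member is still the lower at B3LYP-D3(BJ)/def2-TZVP in 110, the other one in none, and the call is too close in 27; that count includes this pair.

Looking ahead to the next pair of this class, the difference at B3LYP-D3(BJ)/def2-SVP is kept as the estimate at B3LYP-D3(BJ)/def2-TZVP, with 0.8 kcal/mol either way covering eight cases out of ten; of the 137 ranked pairs the ranking survives in 110; one reaction energy alone shifts by 0.5 kcal/mol in the median, more than the 0.4 kcal/mol of a difference but short of double; whether either level is right in itself, these counts do not say.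

For this pair the rule is off by 0.8 kcal/mol, a miss within the 0.8 kcal/mol that covers eight pairs in ten; at B3LYP-D3(BJ)/def2-SVP the lower reaction energy belongs to the tert-butyl member; at B3LYP-D3(BJ)/def2-TZVP the call is too close.

How often such an estimate holds was counted on some computed cases of the class; for further cases it may hold less often.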